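Where along its path does the saddle point of this step lie, and where does that place stand among the steps of its class? The groups at the reacting atoms can be read off the reaction as drawn: `Fc1cccc([CH2:3][OH:7])c1.C[CH:1]=[O:9]>>Fc1cccc([CH:3]=[O:7])c1.C[CH2:1][OH:9]`. The alcohol is `Fc1cccc([CH2:3][OH:7])c1`. Its reacting carbon C3 bears the hydroxyl oxygen O7, the hydrogen H3, a second hydrogen and a benzene ring, so C3 is a benzylic carbon. The ring has one further substituent, a fluorine, which stands meta to C3; it sits neither on a reacting atom nor on an atom next to one. O7 bears H7 and is otherwise joined to C3 alone. The partner is acetaldehyde, `C[CH:1]=[O:9]`. Its reacting carbon C1 bears a methyl group and one hydrogen, and it is joined to O9 by a double bond. O9 carries nothing else. The step drawn here, read from left to right, is an uncatalysed transfer of two hydrogens from an alcohol to a carbonyl group.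

The labels give the account of the step. H3 goes from C3 to C1, and H7 goes from O7 to O9. H3-C1 forms and H7-O9 forms, so two new bonds to hydrogen appear. H3-C3 breaks and O7-H7 breaks, so two bonds to hydrogen are lost. On the alcohol side, C3-O7 rises to a double bond. On the aldehyde side, C1-O9 drops to a single bond. That makes six bonds that change in the same step: two form, two break, and two change their order.

The products follow from these changes. The first is the aldehyde `Fc1cccc([CH:3]=[O:7])c1`, in which C3 keeps the ring and its second hydrogen and is joined to O7 by a double bond. The other is ethanol, `C[CH2:1][OH:9]`, in which C1 keeps the methyl group and its own hydrogen and now also bears the former H3, while O9 bears the former H7. No atom on either side carries a formal charge, and no carbon-carbon bond forms or breaks. Each side of the step holds one alcohol and one aldehyde: the benzene ring ends on the aldehyde, the methyl group on the alcohol.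

A bond's progress is the share made of its change in Wiberg bond order from end to end of the path; the energies, electronic, in the gas phase, at B3LYP-D3(BJ)/def2-SVP, count from the complex of the two partners. The step has a barrier of 30.0 kcal/mol and a reaction energy of -1.9 kcal/mol. The saddle point has H3-C1 at 1.35 Å (bond order 0.45), H7-O9 at 1.20 Å (bond order 0.43), H3-C3 at 1.35 Å (bond order 0.47) and O7-H7 at 1.18 Å (bond order 0.45). On the mean the four forming and breaking bonds have come 49% of their way at the saddle point; the 125 steps of its class computed alike show a median of 51%, eight of ten between 48% and 53%: this step lies at the lower edge of that span, within a point of its end. Of these steps the half with a reaction energy of +6.0 kcal/mol or under has its saddle points at a median of 50%, the other half at 52%: in this class the bonds have come less far at the saddle points of the less uphill steps; this step is of the less uphill half. Its class beside two others computed alike, in the order of their median reaction energies; each gives that median and the median of how far the bonds have come at the saddle points: an oxidation of a sulfide or thiophene at sulfur by a peracid, 79 steps: -42.1 kcal/mol, 26%; a transfer of two hydrogens from formic acid to a carbonyl group, drawn as one step, 138 steps: -16.9 kcal/mol, 42%; this step's class, 125 steps: +6.0 kcal/mol, 51%. Eight of ten or more of the steps of this step's class keep within 3 points of its median; allow for as much on a next step of the class; less far the less uphill that next step is. At the more reliable ωB97M-V/def2-TZVP the median reaction energy for the oxidation of a sulfide or thiophene at sulfur by a peracid would be about -52 kcal/mol in place of -42.1 kcal/mol.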